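`N#CC[N+:2]([B-:1](F)(F)[CH2:8][CH:5]=[CH2:9])=[CH2:3]>>N#CC[N:2]([B:1](F)F)[CH2:3][CH2:9][CH:5]=[CH2:8]`

`CC(C)[N+:2]([B-:1](F)(F)[CH2:8][CH:5]=[CH2:9])=[CH2:3]>>CC(C)[N:2]([B:1](F)F)[CH2:3][CH2:9][CH:5]=[CH2:8]`

The two reactions drawn here belong to one class: read from left to right, each is a transfer of the allyl group from boron to the imine carbon within the adduct of an allylborane with an imine, over a ring of six, giving an aminoborane.

Same core in both, so I'll write that part once. In each reactant, B1 carries two fluorines and an allyl group attached through C8, with C5 as the middle carbon of the allyl group and C9 as its terminal carbon. B1 is also bonded to N2, and N2 is doubly bonded to the methylene carbon C3. As drawn, N2 has a formal plus charge and B1 a formal minus charge. The C9-C3 bond forms and the C8-B1 bond breaks. In the same step, N2-C3 drops to a single bond, C9-C5 drops to a single bond, and C5-C8 rises to a double bond.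

The one change is the third substituent on N2: a cyanomethyl group in the cyanomethyl member, an isopropyl group in the isopropyl member. Note where it sits. N2 is an end of neither the bond that forms nor the bond that breaks, but it is next to C3 and next to B1, and those atoms are ends of those two bonds. Each product is a neutral aminoborane: B1 keeps its two fluorines and stays on N2, N2 keeps its substituent, and a four-carbon chain runs from N2 through C3, C9 and C5 to C8, ending in the C5-C8 double bond.

No structure is optimised anew for the other kind of energy: geometries and harmonic frequencies are those of B3LYP-D3(BJ)/def2-SVP; two barriers that lie 1.0 kcal/mol or less apart count as too close to call; a barrier means, for both members, the height above the reactant at its lowest located minimum; every barrier below is computed at B3LYP-D3(BJ)/def2-SVP in the gas phase; a zero-point-corrected energy holds the electronic energy and the zero-point energy of the harmonic vibrations. The members are compared by their boat transition states, and the chair ones are left out.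

The barriers in electronic energy are 10.3 kcal/mol for the cyanomethyl member and 12.5 kcal/mol for the isopropyl member; the gap is 2.2 kcal/mol, and the lower barrier is the cyanomethyl member's.

In the zero-point-corrected energy the calculation gives 10.8 kcal/mol for the cyanomethyl member and 12.8 kcal/mol for the isopropyl member, a gap of 2.0 kcal/mol with the cyanomethyl member as the lower.

Going from electronic energy to the zero-point-corrected energy, the barrier of the cyanomethyl member moves by +0.5 kcal/mol, that of the isopropyl member by +0.3 kcal/mol; the gap between the two, counted as the isopropyl member's barrier less the cyanomethyl member's, changes from +2.2 kcal/mol to +2.0 kcal/mol, by 0.2 kcal/mol.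

Among 101 counted pairs that 97 reactions of the class form, the sizes of the moves have these medians: 0.3 kcal/mol for a barrier, 0.1 kcal/mol for a gap; for eight of ten gaps the move is 0.2 kcal/mol or less; among the 71 pairs with a called gap in electronic energy the order is the same in the zero-point-corrected energy for 69, the other way round for none and too close to call for 2; the count takes in this pair too.

As for a further pair of this class, the gap in electronic energy stands for the gap in the zero-point-corrected energy, give or take 0.2 kcal/mol in eight cases of ten; a barrier by itself moves by 0.3 kcal/mol in the median, at least twice as far as a gap (0.1 kcal/mol); these numbers are on the change of the kind of energy alone, not on how true the harmonic treatment is.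

This pair's own move of the gap, 0.2 kcal/mol, lies within the 0.2 kcal/mol that covers eight cases of ten; and the order stands: the lower barrier is the cyanomethyl member's in electronic energy and in the zero-point-corrected energy.

How often such an estimate holds was counted on some computed cases of the class; for further cases it may hold less often.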